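Begin with the groups that sit on the reacting atoms, and read them off this drawing: `CC(=O)OC[C@:8]1([Cl:5])[N:3]=[N:4]1>>CC(=O)OC[C:8][Cl:5].[N:3]#[N:4]`. The step drawn here, read from left to right, is a loss of dinitrogen from a diazirine to a carbene.

What do you see at C8? Four bonds: two go into the ring, one to the chlorine Cl5, and one to a methylene group. That methylene group links C8 to the rest of the molecule: its other heavy-atom bond goes to the single-bonded oxygen of an acetate ester. So an ester group hangs one carbon away from C8, and it is bonded directly to none of the ring atoms.

And at N3 and N4? Each nitrogen is bonded to the other through the drawn double bond and to C8 through a single bond, and neither bears a hydrogen or any other group. C8, N3 and N4 close a three-membered ring, the diazirine ring of `CC(=O)OCC1(Cl)N=N1`.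

Now follow the arrow. What has to change? C8-N3 breaks and C8-N4 breaks. Those are the two bonds lost, both at the same carbon, and no new bond forms between atoms that were apart. Which atoms leave C8? Both nitrogens, as one unit, still bonded to each other. N3-N4 rises to a triple bond, and that gives dinitrogen, `N#N`, as a free molecule.

What stays on C8? Cl5 and the methylene group, each bonded to C8 on both sides of the arrow. On the right, the drawing gives C8 two bonds where the left side gives it four, and that carbon with its two neighbours is the carbene `CC(=O)OC[C:8][Cl:5]`. Which bonds stand outside the change as drawn? The link from C8 to the methylene group, the carbon-oxygen bonds of the ester and its carbonyl group all appear unaltered on the right. Count the molecules: one on the left of the arrow, two on the right.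

Energies are electronic, at B3LYP-D3(BJ)/def2-SVP in the gas phase, counted from the minimum at the reactant end of the path; how far a bond has come means the share made of its change in Wiberg bond order between the path's two ends. The barrier comes to 31.7 kcal/mol, the reaction energy to +8.3 kcal/mol. At the saddle point C8-N3 measures 1.76 Å (bond order 0.63) and C8-N4 measures 2.05 Å (bond order 0.50). 41%: so far, on the mean, the two breaking bonds have come at the saddle point; over 58 steps of the class, computed alike, the median is 39%, and the middle eight tenths run from 31% to 42%: this step lies at the upper edge of that span, within a point of its end. Up to a reaction energy of +3.0 kcal/mol, their median, these steps make up the half with the lower reaction energies, with saddle points at a median of 35%; the other half at 41%: in this class the bonds have come less far at the saddle points of the steps with the lower reaction energies; this step is of the half with the higher reaction energies. Its class beside two others computed alike, in the order of their median reaction energies; each gives that median and the median of how far the bonds have come at the saddle points: 58 steps of the kind a 1,3-dipolar cycloaddition of an azomethine imine to an alkyne: -58.4 kcal/mol, 24%; 57 steps of the kind a transfer of two hydrogens from an amine borane to an imine: -19.8 kcal/mol, 38%; this step's own class, 58 steps: +3.0 kcal/mol, 39%. In this step's class the bonds have come within 8 points of the class's median in eight of ten or more of the steps: so much to allow for on a next step of the class; less far the lower that next step's reaction energy. At the more reliable ωB97M-V/def2-TZVP the median reaction energy for this step's class would be about -2 kcal/mol in place of +3.0 kcal/mol, so over half of the steps counted for it are downhill, not uphill.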